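A: When people quote "the barrier" of this step, which number do they mean?

B: Two bonds have to be made and none broken outright: in `C[C:6](C)=[N+:3]=[N-:1].C[C:7](C)=[CH:8]CC#N>>C[C:6]1(C)[N:3]=[N:1][C:7](C)(C)[CH:8]1CC#N`, C6-C8 forms and N1-C7 forms, while C6-N3 drops to a single bond and C8-C7 drops to a single bond. The drawn product carries a five-membered ring. The step drawn here, read from left to right, is a 1,3-dipolar cycloaddition of a diazo compound to an alkene.

One saddle point lies between these two ends, yet its height can be quoted in several ways. In what kind of energy is it given, and from which starting point is it counted? Let us fix a convention first: unless something else is named, barriers are counted from the separated molecules and given in electronic energy, in the gas phase, at ωB97M-V/def2-TZVP//B3LYP-D3(BJ)/def2-SVP. The calculation assigns the step a 12.4 kcal/mol barrier at ωB97M-V/def2-TZVP//B3LYP-D3(BJ)/def2-SVP in the gas phase, in electronic energy, above the separated molecules.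

Now walk through the kinds of energy, beginning from that bare electronic value. With zero-point energy included, the step has a 13.8 kcal/mol barrier at ωB97M-V/def2-TZVP//B3LYP-D3(BJ)/def2-SVP in the gas phase, in electronic energy with zero-point energy, above the separated molecules. Enthalpy comes next, with a 12.8 kcal/mol barrier at ωB97M-V/def2-TZVP//B3LYP-D3(BJ)/def2-SVP in the gas phase, in enthalpy, above the separated molecules. The harmonic free energy then brings a 28.0 kcal/mol barrier at ωB97M-V/def2-TZVP//B3LYP-D3(BJ)/def2-SVP in the gas phase, in free energy (harmonic, 1 atm), above the separated molecules.

What about the soft vibrations? The treatment of low modes after Grimme places each vibration's entropy between that of a harmonic oscillator and that of a free rotor, nearer the rotor the softer the vibration, and it leaves zero-point energy and enthalpy harmonic. With that treatment the step has a 27.9 kcal/mol barrier at ωB97M-V/def2-TZVP//B3LYP-D3(BJ)/def2-SVP in the gas phase, in free energy (low modes after Grimme, 1 atm), above the separated molecules. The standard state is the remaining choice, and here the step has a 26.0 kcal/mol barrier at ωB97M-V/def2-TZVP//B3LYP-D3(BJ)/def2-SVP in the gas phase, in free energy (low modes after Grimme, 1 M), above the separated molecules.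

That leaves the starting point. The two partners can also meet in a complex, the minimum at the reactant end of the path, and a count can begin there. How far apart do the two zeros lie? Counted from the complex of the two partners the barrier in electronic energy at B3LYP-D3(BJ)/def2-SVP in the gas phase is 8.6 kcal/mol higher than counted from the separated molecules. The depth of the complex is no sharp number here: in a double-zeta basis close partners borrow each other's basis functions, and that lowers both the complex and the transition state by a few kcal/mol against the separated molecules.

Now take the complex itself as the zero. From that minimum the calculation finds an 18.6 kcal/mol barrier at ωB97M-V/def2-TZVP//B3LYP-D3(BJ)/def2-SVP in the gas phase, in electronic energy, above the complex of the two partners.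

Finally, where does the step lead? The path shows a reaction energy of -27.5 kcal/mol at B3LYP-D3(BJ)/def2-SVP in the gas phase, in electronic energy, between the minima at the two ends of the path. It also shows a reaction energy of -37.7 kcal/mol at ωB97M-V/def2-TZVP//B3LYP-D3(BJ)/def2-SVP in the gas phase, in electronic energy, between the minima at the two ends of the path.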